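How high is the barrier of the step `CC/[CH:5]=[CH:3]/[CH:8]=[CH2:9].C[C:4](C)=[CH:6][N+](=O)[O-]>>CC[C@@H:5]1[CH:3]=[CH:8][CH2:9][C@H:6]([N+](=O)[O-])[C:4]1(C)C`, and on what does the quoted height depend?

Two bonds form, C9-C6 and C5-C4. C9-C8, C3-C5 and C6-C4 each drop to a single bond, and C8-C3 rises to a double bond. The product carries a six-membered ring made of C5, C3, C8, C9, C6 and C4, with the ethyl group on C5, the two methyl groups on C4 and the nitro group on C6. The shape of the transition state is endo. As drawn, from left to right, this step is a Diels-Alder reaction.

How high does the saddle point stand? What becomes of that height from one kind of energy to the next? And what becomes of it when the count starts from another zero?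

One convention comes ahead of any height: unless something else is named, an energy here is an electronic energy at ωB97M-V/def2-TZVP on geometries from B3LYP-D3(BJ)/def2-SVP in the gas phase and a barrier is counted from the separated molecules. On this footing the calculation arrives at a barrier that comes to 21.9 kcal/mol in electronic energy above the separated molecules at ωB97M-V/def2-TZVP//B3LYP-D3(BJ)/def2-SVP in the gas phase.

Zero-point energy is the next term, and with it the saddle point carries a barrier that comes to 24.0 kcal/mol in electronic energy with zero-point energy above the separated molecules at ωB97M-V/def2-TZVP//B3LYP-D3(BJ)/def2-SVP in the gas phase. Enthalpy comes next, with a barrier that comes to 23.0 kcal/mol in enthalpy above the separated molecules at ωB97M-V/def2-TZVP//B3LYP-D3(BJ)/def2-SVP in the gas phase. The harmonic treatment of free energy yields a barrier that comes to 38.2 kcal/mol in free energy (harmonic, 1 atm) above the separated molecules at ωB97M-V/def2-TZVP//B3LYP-D3(BJ)/def2-SVP in the gas phase. Treating the low modes after Grimme yields a barrier that comes to 38.6 kcal/mol in free energy (low modes after Grimme, 1 atm) above the separated molecules at ωB97M-V/def2-TZVP//B3LYP-D3(BJ)/def2-SVP in the gas phase.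

A standard state names the pressure or concentration at which every species is taken to stand when a free energy is quoted, and for dissolved species that is a fixed molar concentration. On the molar scale the harmonic treatment gives a barrier that comes to 36.3 kcal/mol in free energy (harmonic, 1 M) above the separated molecules at ωB97M-V/def2-TZVP//B3LYP-D3(BJ)/def2-SVP in the gas phase. The Grimme treatment on that scale gives a barrier that comes to 36.7 kcal/mol in free energy (low modes after Grimme, 1 M) above the separated molecules at ωB97M-V/def2-TZVP//B3LYP-D3(BJ)/def2-SVP in the gas phase.

From where is the barrier counted? The two partners also form a complex, and this minimum offers a second zero, with a barrier that comes to 24.6 kcal/mol in electronic energy above the complex of the two partners at ωB97M-V/def2-TZVP//B3LYP-D3(BJ)/def2-SVP in the gas phase. In free energy the same zero carries a barrier that comes to 30.3 kcal/mol in free energy (harmonic, 1 M) above the complex of the two partners at ωB97M-V/def2-TZVP//B3LYP-D3(BJ)/def2-SVP in the gas phase.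

How far apart do the two zeros lie? Counted from the complex of the two partners the barrier in electronic energy at B3LYP-D3(BJ)/def2-SVP in the gas phase is 3.9 kcal/mol higher than counted from the separated molecules. Keep basis-set superposition in mind: with a double-zeta basis, partners that sit close use each other's basis functions, so the complex and the saddle point both come out a few kcal/mol too low relative to the separated molecules.

Where does the step lead? The path shows a reaction energy of -37.7 kcal/mol in electronic energy between the minima at the two ends of the path at B3LYP-D3(BJ)/def2-SVP in the gas phase. The step has a reaction energy of -42.2 kcal/mol in electronic energy between the minima at the two ends of the path at ωB97M-V/def2-TZVP//B3LYP-D3(BJ)/def2-SVP in the gas phase.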